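`COC(=O)[C:6]#[N+:7][N-:9]C.N#C[C:4]#[C:2]C#N`

Two bonds have to be made: C6-C4 forms and N9-C2 forms. None of the drawn bonds is broken outright. On paths of this kind the two molecules need names, and partner A is `C[N-:9][N+:7]#[C:6]C(=O)OC`, which bears C6, N7 and N9, and partner B is `N#C[C:4]#[C:2]C#N`, which bears C2 and C4.

What sits next to the reacting atoms? C6 carries a methyl ester group and is drawn with a triple bond to N7, which bears the formal positive charge. N9 bears the formal negative charge and a methyl group. C2 and C4 are the two carbons of an alkyne, and each of them carries a cyano group. The product is a five-membered ring that holds all five labelled atoms.

Which partner gives electrons to the other? The frontier orbitals speak to that: the gap from the HOMO of partner B to the LUMO of partner A at B3LYP-D3(BJ)/def2-SVP, 7.8 eV, is larger than the gap from the HOMO of partner A to the LUMO of partner B at B3LYP-D3(BJ)/def2-SVP, 3.2 eV. To follow the electrons themselves a convention is needed: the charges are IAO charges and the bond orders are of Wiberg's kind, in the IAO basis, at B3LYP-D3(BJ)/def2-SVP. By that count, partner A has given up 0.20 e of charge at the transition state.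

How close have the partners come at the saddle point? The optimised structure has C6-C4 at 2.32 Å and N9-C2 at 2.40 Å at the transition state. For the ring that is finally made, the calculation finds C6-C4 measuring 1.43 Å at the product end of the path and N9-C2 measuring 1.37 Å.

Which of the two new bonds has come further? In bond order, the bond order of C6-C4 at the transition state, 0.22, and that of N9-C2, 0.17, are about the same. As the computed path has it, at the transition state, C6-C4 and N9-C2 are about equally far along.

How much of the whole change is done at that point? Here the two forming bonds have made 15% of their change in bond order on average at the transition state. Accordingly, the transition state is early.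

What has happened to the multiple bonds inside each partner? The same structure shows C6-N7 with a bond order of 2.04 at the transition state and C4-C2 with a bond order of 2.31.

Does the path pause anywhere between the two ends? In the calculation, along the path the bonds change in one stage.

How high is the climb? For the energies, barriers are counted from the complex of the two partners; unless something else is named they are given in electronic energy, in the gas phase, at ωB97X-D/def2-TZVP//B3LYP-D3(BJ)/def2-SVP. The computed result is a barrier in electronic energy above the complex of the two partners at ωB97X-D/def2-TZVP//B3LYP-D3(BJ)/def2-SVP in the gas phase that comes to 7.6 kcal/mol.

Where does the step end? Closing the ring comes with a reaction energy in electronic energy between the minima at the two ends of the path at ωB97X-D/def2-TZVP//B3LYP-D3(BJ)/def2-SVP in the gas phase that comes to -111.2 kcal/mol.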